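`C[NH:6]O.[H]/N=[N:4]/[NH2:9]`

The forecaster thought at once of a substitution at N4, the central nitrogen of `[H]/N=N/N`. The two reactants are `C[NH:6]O` and `[H]/N=[N:4]/[NH2:9]`, and the products are `[H]/N=[N:4]/[N:6](C)O` and `[NH3:9]`. Read off the drawn structures, N6-N4 forms and N9-N4 breaks, while N6-H6 breaks and H6-N9 forms. The four reacting atoms N6, H6, N9 and N4 make up a ring of four atoms at the transition state.

The forecaster reasoned that such an exchange at a doubly bonded nitrogen should be costly, with nothing at hand to carry the proton. It reasoned that the angle at the transferring hydrogen would be far from linear. N4 would have to hold two partial bonds at once. The forecaster argued that the amino lone pair on N9 would give up its conjugation with the neighbouring double bond. The forecaster thought that the oxygen next to N6 would make that nitrogen a somewhat better nucleophile and H6 slightly more acidic. Attraction between the two partners was expected to help a little as well. A high barrier was expected all the same.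

The forecaster reasoned that the bonds lost and the bonds made are of the same types, so that the step should be close to thermoneutral. From that it inferred that the transition state would be central. The forecaster argued that the leaving amino group would need the proton in order to depart, so that the hydrogen should sit roughly between the two nitrogens. The forecaster assumed that both bonds between heavy atoms would be considerably stretched.

Bond orders (Wiberg, IAO basis) and IAO charges are ours, at B3LYP-D3(BJ)/def2-SVP on the geometries of the RGD1 data set. The saddle point and the energies are that set's own: electronic energies at B3LYP-D3/TZVP in the gas phase, each side as the set optimised it, each molecule on its own. The set assigned the saddle point to this reaction with a trained classifier, and it reports no path followed from it at a DFT level.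

The geometry of the four-membered ring comes before the energies. On the side of the hydrogen, the optimised saddle point has N6-H6 at 1.17 Å at the transition state and H6-N9 at 1.39 Å. For the new bond to hydrogen, the forecast of 1.25 Å for H6-N9 was 0.14 Å too short, which counts as a hit. The two bonds at N4 appear as N9-N4 at 2.13 Å and N6-N4 at 1.98 Å. The forecast of 1.85 Å for N6-N4 was 0.13 Å too short, which counts as a hit.

The bond orders say how far each bond has changed. On the two forming bonds: H6-N9 has made 39% of its change in bond order, and N6-N4 has made 35% of its change in bond order. On the two breaking bonds: N6-H6 has made 41% of its change in bond order, and N9-N4 has made 64% of its change in bond order. At the transition state, N9-N4 is further along than N6-N4. On average the four forming and breaking bonds stand at 44% of their change in bond order at the transition state, and the analysis assigns a synchronicity of 0.85 at the transition state. As to where the saddle point lies between the two sides, the blind forecast that the transition state would be central holds: the saddle point is central.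

The energies remain. The products stand at a -9.1 kcal/mol reaction energy. At this level, with each molecule on its own, the step is further downhill than the forecaster's guess of close to thermoneutral. The back reaction meets a reverse barrier of 59.1 kcal/mol above the separate products. In the forward direction the calculation gives a barrier of 49.9 kcal/mol above the separate reactants. On that height, the blind forecast of 50.0 kcal/mol for the barrier was 0.1 kcal/mol too high, which counts as a hit.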